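A: Take the drawing, `CC[C:9]([C+](OC)[CH:3]=[CH2:4])=[CH2:6]>>CC[C:9]1=C(OC)[CH+:3][CH2:4][CH2:6]1`. A methoxy group sits on the formally cationic carbon between C3 and C9, an ethyl group sits on C9, and C4 and C6 are each a methylene end.

B: What has to change to reach the right-hand side?

A: C4-C6 forms, so a ring closes. The product ring has five atoms. C4-C3 drops to a single bond, and so does C9-C6. In the product, the methoxy-bearing carbon is doubly bonded to C9 and the formal charge stands on C3.

B: What do you call that?

A: As drawn, from left to right, this step is a 4 pi electrocyclic ring closure of a pentadienyl cation.

B: How long is the new bond at the saddle point, and how far along is it?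

A: Charges are IAO charges and bond orders are Wiberg bond orders in the IAO basis, at B3LYP-D3(BJ)/def2-SVP. The optimised saddle point has a C4-C6 distance of 2.16 Å at the transition state, set against a C4-C6 distance of 1.53 Å at the product end of the path. Its bond orders are C4-C6 with a bond order of 0.41 at the transition state, C4-C3 with a bond order of 1.45 and C9-C6 with a bond order of 1.45. C4-C6 has covered 39% of the way to its product bond order.

B: Where does that place it between reactant and product?

A: The saddle point is early, and the path runs in one stage.

B: Does either methylene end pick up charge on the way there?

A: For C4 the calculation has -0.15 e on C4 at the reactant end of the path and -0.16 e on C4 at the transition state. For C6 it has -0.17 e on C6 at the reactant end of the path and -0.20 e on C6 at the transition state.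

B: How high is the climb to that point?

A: What follows is free energy (low modes after Grimme, 1 M) at ωB97M-V/def2-TZVP on geometries from B3LYP-D3(BJ)/def2-SVP in the gas phase wherever nothing else is named, with each barrier counted from the minimum at the reactant end of the path. The ring closure faces a barrier of 14.4 kcal/mol in free energy (low modes after Grimme, 1 M) above the minimum at the reactant end of the path at ωB97M-V/def2-TZVP//B3LYP-D3(BJ)/def2-SVP in the gas phase.

B: Does a continuum medium move that height?

A: Going from the gas phase to the SMD (solvation model based on density) continuum model of acetonitrile at B3LYP-D3(BJ)/def2-SVP, in electronic energy, lowers the barrier, counted from the reactant at its lowest located minimum, by 1.4 kcal/mol.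

B: And where does the step end?

A: It ends with a -13.9 kcal/mol reaction energy in free energy (low modes after Grimme, 1 M) between the minima at the two ends of the path at ωB97M-V/def2-TZVP//B3LYP-D3(BJ)/def2-SVP in the gas phase.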